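A: The forecaster thought at once of a shift of a group onto a divalent carbon. The reactant is `[H]/[O+:1]=[C-:4]/[CH:2](O)[C:6](N)=O`. C4 stands between O1 and C2, and C2 carries a hydroxyl group and the amide carbon C6.

B: And the product?

A: The product is `N[C:6](=O)/[C:4]([OH:1])=[CH:2]/O`. The amide carbon has moved across. C6-C2 breaks, C6-C4 forms, and the three reacting atoms make a ring of three at the saddle point.

B: How did the forecaster get from there to a barrier?

A: By weighing three influences. The forecaster reasoned that the lone pair of O1 would feed the empty orbital on C4 and so steady the reactant. It reasoned that this should push the barrier up. The forecaster argued that the hydroxyl group on C2 would help by steadying positive character there as the amide group leaves. In the forecaster's view the amide group should also migrate reasonably well. Balancing these, it guessed a middling barrier.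

B: And the geometry?

A: The forecaster pictured C6 bridging C2 and C4 and partly bonded to both. It expected both partial bonds to be stretched, with the breaking one somewhat shorter than the forming one. The forecaster judged that the two carbon-carbon bonds would be of like strength and that the migrating group would be about midway. It therefore expected a central transition state.

B: Then the geometry from the calculation, please. What does the saddle point look like?

A: The calculation gives 1.96 Å for C6-C4 and 1.84 Å for C6-C2 at the transition state. For reference, the bond that is given up starts from a C6-C2 distance of 1.56 Å at the reactant end of the path, and the new one ends at a C6-C4 distance of 1.49 Å at the product end of the path.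

B: Is it a true saddle point for this motion?

A: The calculation gives a single imaginary frequency of 469i cm-1. As for the motion itself, of the stretching of the two forming and breaking bonds in the imaginary mode, C6-C4 makes up 61%.

B: How far have the bonds changed there?

A: A word on definitions: charges are IAO charges and bond orders are Wiberg bond orders in the IAO basis, at B3LYP-D3(BJ)/def2-SVP. The calculation finds a C6-C4 bond order of 0.39 at the transition state and a C6-C2 bond order of 0.49. By the same count, the two forming and breaking bonds have made 41% of their change in bond order on average.

B: Does anything happen in separate phases?

A: The calculation says that along the path the bonds change in one stage.

B: The forecaster spoke of positive character at C2. What do the charges there say?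

A: The calculation puts a charge of 0.01 e on C2 at the reactant end of the path and then a charge of 0.07 e on C2 at the transition state.

B: Now the energies. On what footing?

A: On the convention: what follows is electronic energy at ωB97M-V/def2-TZVP on geometries from B3LYP-D3(BJ)/def2-SVP in the gas phase wherever nothing else is named, with each barrier counted from the minimum at the reactant end of the path. The calculation gives a barrier of 15.2 kcal/mol in electronic energy above the minimum at the reactant end of the path at ωB97M-V/def2-TZVP//B3LYP-D3(BJ)/def2-SVP in the gas phase.

B: And the other end of the path?

A: The calculation gives a reaction energy of -50.0 kcal/mol in electronic energy between the minima at the two ends of the path at ωB97M-V/def2-TZVP//B3LYP-D3(BJ)/def2-SVP in the gas phase.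

B: Do the other functionals see the same climb?

A: According to the calculation, the same saddle point gives a barrier in electronic energy above the minimum at the reactant end of the path in the gas phase of 12.7 kcal/mol at B3LYP-D3(BJ)/def2-SVP, 13.9 kcal/mol at M06-2X/def2-TZVP and 15.2 kcal/mol at ωB97M-V/def2-TZVP.

B: Go through the guesses one at a time. The barrier?

A: On the height: the blind forecast of 20.0 kcal/mol for the barrier in electronic energy above the minimum at the reactant end of the path at ωB97M-V/def2-TZVP//B3LYP-D3(BJ)/def2-SVP in the gas phase came out 4.8 kcal/mol too high.

B: The new bond?

A: On its length: the blind forecast of 2.00 Å for C6-C4 at the transition state came out 0.04 Å too long, which counts as a hit.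

B: The old bond?

A: On that one: the forecast of 1.85 Å for C6-C2 came out 0.01 Å too long, which counts as a hit.

B: And the place of the saddle point on the path?

A: On that point: the blind forecast that the transition state would be central holds: the saddle point is central.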